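`N#C[N:7]([CH3:4])[CH2:3][O:5]N`

Four atoms make up the ring in which everything changes at the saddle point: the methyl carbon C4, the oxygen O5, the methylene carbon C3 and the nitrogen N7. In the starting material `N#C[N:7]([CH3:4])[CH2:3][O:5]N`, N7 carries three things: the cyano group, the methyl group C4 and the methylene C3, and C3 in turn holds O5 with its amino group. The products are `N[O:5][CH3:4]` and `N#C[N:7]=[CH2:3]`. Reading one side against the other, the methyl group changes its partner. C4-N7 breaks and C4-O5 forms. O5-C3 breaks as well, which sets the two fragments free, and C3-N7 rises to a double bond. All of this is drawn as one step through that ring.

How high is the barrier for such a methyl shift, and how much does the answer depend on the level at which the energy is taken? The saddle point and the minima on both sides were optimised at B3LYP-D3(BJ)/def2-SVP, and every other level is a single point on those geometries. For the energies that come now, barriers are counted from the minimum at the reactant end of the path; unless something else is named they are given in electronic energy, in the gas phase, at B3LYP-D3(BJ)/def2-SVP.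

The shifts come ahead of the barriers. Taking the dispersion term by itself, at B3LYP-D3(BJ)/def2-SVP, in electronic energy, the D3(BJ) dispersion term moves the barrier, counted from the minimum at the reactant end of the path, by 0.8 kcal/mol, which counts as about the same. Next comes another level with its own basis set: in electronic energy in the gas phase, the change from B3LYP-D3(BJ)/def2-SVP to M06-2X/def2-TZVP//B3LYP-D3(BJ)/def2-SVP raises the barrier, counted from the minimum at the reactant end of the path, by 7.1 kcal/mol. For the remaining level, in electronic energy in the gas phase, the change from B3LYP-D3(BJ)/def2-SVP to ωB97M-V/def2-TZVP//B3LYP-D3(BJ)/def2-SVP raises the barrier, counted from the minimum at the reactant end of the path, by 4.4 kcal/mol.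

What does a chemist then quote as the barrier of this step? Set side by side, the barrier in electronic energy above the minimum at the reactant end of the path in the gas phase, always with the saddle point and the minima on both sides as optimised at B3LYP-D3(BJ)/def2-SVP, comes to 72.1 kcal/mol at B3LYP-D3(BJ)/def2-SVP, 73.0 kcal/mol at B3LYP/def2-SVP, 79.2 kcal/mol at M06-2X/def2-TZVP and 76.5 kcal/mol at ωB97M-V/def2-TZVP.

The other open question is what the fragmentation costs from end to end. At the geometry's own level the calculation finds a reaction energy in electronic energy between the minima at the two ends of the path at B3LYP-D3(BJ)/def2-SVP in the gas phase that comes to 15.6 kcal/mol. With the dispersion term left out there is a reaction energy in electronic energy between the minima at the two ends of the path at B3LYP/def2-SVP//B3LYP-D3(BJ)/def2-SVP in the gas phase that comes to 15.5 kcal/mol. The third level yields a reaction energy in electronic energy between the minima at the two ends of the path at M06-2X/def2-TZVP//B3LYP-D3(BJ)/def2-SVP in the gas phase that comes to 18.0 kcal/mol. The fourth level has a reaction energy in electronic energy between the minima at the two ends of the path at ωB97M-V/def2-TZVP//B3LYP-D3(BJ)/def2-SVP in the gas phase that comes to 17.3 kcal/mol.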